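`CC(C)C/[CH:6]=[CH:2]/[CH2:1][SiH:3](C)C`

One group differs, and I start with it: the isobutyl member carries an isobutyl group on C6, the 2-pyridyl member a 2-pyridyl group on C6. Everything else is the same. Here are the two reactions as drawn: `CC(C)C/[CH:6]=[CH:2]/[CH2:1][SiH:3](C)C>>CC(C)C[C@H:6]([CH:2]=[CH2:1])[SiH:3](C)C` and `C[SiH:3](C)[CH2:1]/[CH:2]=[CH:6]/c1ccccn1>>C[SiH:3](C)[C@@H:6](c1ccccn1)[CH:2]=[CH2:1]`. In both, C1 is a methylene carbon holding silicon, and C2 and C6 are joined by the double bond. Si3 carries a hydrogen and two methyl groups. Reading across the arrow, I see silicon move from one end of the three-carbon chain to the other. Si3-C6 forms. Si3-C1 breaks. C1-C2 rises to a double bond and C2-C6 drops to a single bond. C6 gains a bond, and the varied group sits directly on it. The isobutyl group joins C6 through a methylene carbon. The 2-pyridyl group joins it through a ring carbon next to the ring nitrogen.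

I have two questions. Does the group on C6 shift the barrier, and by how much? What happens to the two silicon-carbon distances at the saddle point?

I need energies now. What follows is electronic energy at ωB97M-V/def2-TZVP on geometries from B3LYP-D3(BJ)/def2-SVP in the gas phase wherever nothing else is named, with each barrier counted from the reactant at its lowest located minimum. In the calculation, from the isobutyl member to the 2-pyridyl member the barrier in electronic energy above the reactant at its lowest located minimum at ωB97M-V/def2-TZVP//B3LYP-D3(BJ)/def2-SVP in the gas phase goes down by 3.7 kcal/mol, from 48.9 kcal/mol to 45.2 kcal/mol.

Now I look inside each transition state. The bond orders are of Wiberg's kind, in the IAO basis and the charges are IAO charges, at B3LYP-D3(BJ)/def2-SVP. The group stands on C6. I take Si3-C6 now. Si3-C6 at the transition state of the isobutyl member, 2.36 Å, is shorter than that bond at the transition state of the 2-pyridyl member, 2.43 Å. Then comes the breaking bond, Si3-C1, at the other end of the chain. Si3-C1 at the transition state of the 2-pyridyl member, 2.45 Å, is longer than that bond at the transition state of the isobutyl member, 2.35 Å. Inside one member, how do the two distances compare? Si3-C6 at the transition state of the isobutyl member, 2.36 Å, and Si3-C1, 2.35 Å, are about the same. Si3-C6 at the transition state of the 2-pyridyl member, 2.43 Å, and Si3-C1, 2.45 Å, are about the same. Which of the two bonds has come further in each member? Si3-C1 is further along than Si3-C6 at the transition state of the isobutyl member. At the transition state of the 2-pyridyl member, Si3-C6 is less advanced than Si3-C1. Where does each saddle point stand on the way from reactant to product? The transition state is central in both members.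

What charge sits on C1, the carbon giving up silicon? The charge on C1 at the transition state of the isobutyl member, -0.48 e, is more negative than that at the transition state of the 2-pyridyl member, -0.41 e. And the charges on Si3 and C6? The two members are about the same in the charge on Si3 and the charge on C6, all at the transition state.

Where does the step end? The reaction energy in electronic energy between the separate, relaxed molecules of the two sides at ωB97M-V/def2-TZVP//B3LYP-D3(BJ)/def2-SVP in the gas phase for the isobutyl member, 2.6 kcal/mol, and that for the 2-pyridyl member, 3.1 kcal/mol, are about the same.

I take a second pair of barriers. The barrier in electronic energy above the reactant at its lowest located minimum at B3LYP-D3(BJ)/def2-SVP in the gas phase for the 2-pyridyl member, 45.4 kcal/mol, is lower than that for the isobutyl member, 51.3 kcal/mol.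

Does the barrier go along with the Si3-C6 distance in this pair?

In this pair the lower barrier in electronic energy above the reactant at its lowest located minimum at ωB97M-V/def2-TZVP//B3LYP-D3(BJ)/def2-SVP in the gas phase goes with the longer Si3-C6 distance at the transition state.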